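`[CoH:5]<-1(<-[CH2:3]=[CH:2]1[C@H]1[C@H](CO)N=C(c2ccc(Oc3ccccc3)cc2)O1)(<-[C-]#[O+])(<-[C-]#[O+])<-[P:1](c1ccccc1)(C)C`

Next to Co5 sit a hydrogen, H5, and an alkene, C2-C3, and your question was what these two do to each other on the metal. Let us read the step as it is drawn.

`[CoH:5]<-1(<-[CH2:3]=[CH:2]1[C@H]1[C@H](CO)N=C(c2ccc(Oc3ccccc3)cc2)O1)(<-[C-]#[O+])(<-[C-]#[O+])<-[P:1](c1ccccc1)(C)C>>[Co:5]([C@H:2]([C@H]1[C@@H](N=C(c2ccc(Oc3ccccc3)cc2)O1)CO)[CH3:3])(<-[P:1](C)(C)c1ccccc1)(<-[C-]#[O+])<-[C-]#[O+]`

An arrow shows a ligand atom that lends electrons to the metal, and neighbouring carbons with arrows are held side-on as one unit. At the start Co5 holds dimethylphenylphosphine and two carbon monoxide ligands. C2 carries an oxazoline ring, and that ring bears a hydroxymethyl group and a phenoxyphenyl group. In the end structure C2 is bonded to Co5 by a single bond, and C3 has become a methyl group. That gives the answer to your question. The step is a hydride shift from cobalt to the end carbon of a bound alkene. C3-H5 forms while Co5-H5 and Co5-C3 turn into an agostic contact. OrbMol v2 (a neural network potential) provided both energies and geometries; OrbMol v2 imitates ωB97M-V/def2-TZVPD, and a small network trained at this level on like steps corrected energies and geometries alike. The complex was computed as a singlet at all three points.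

The drawing leaves a few things open, and each has a plain reply. How do P1 and H5 stand to each other on Co5? At the start P1 stands opposite H5 on Co5, and at the end it stands beside H5. How does the alkene lie on the metal, and does that change on the way up? At the start the alkene lies across the line from Co5 to H5, and at the transition state it is still partly turned. What happens to C3 and H5 once the shift is over? At the end H5 and C3 are held by Co5 in an agostic contact, which the drawing omits.

Now follow the moving hydrogen through the three points. C3-H5 passes from 1.62 Å at the transition state to 1.16 Å in the second minimum. Co5-H5 comes to 1.49 Å at the transition state, against 1.46 Å in the first minimum and 1.76 Å in the second minimum. Then take the carbon that receives it. In the first minimum Co5-C3 is 2.06 Å, at the saddle point 2.07 Å, in the second minimum 2.21 Å. Next come the two alkene carbons. At the saddle point C2-C3 reads 1.42 Å; it is 1.40 Å in the first minimum and 1.51 Å in the second minimum. Co5-C2 passes from 2.04 Å in the transition structure to 1.96 Å in the second minimum. Two angles complete the picture of the moving hydrogen. The angle C2-Co5-H5 is 84° at the transition state, and at the transition state the angle Co5-H5-C3 comes to 84°. Last, look at the phosphine. Co5-P1 goes from 2.22 Å through 2.19 Å at the saddle point to 2.18 Å.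

Now the energies. Barriers are counted from the first minimum, as gas-phase electronic energy. The step takes a climb of 9.5 kcal/mol to the saddle point. A single initial conformer lies behind the barrier. The end lies at 0.0 kcal/mol against the start, which counts as level. Zero-point energy is missing from the electronic energies, and a hydrogen moves in this step. The earlier and later steps of the cycle were left out. Forms with the ligands rearranged were not computed. No other reactive group of the molecule was tried. The drawing fixed which carbon ends on cobalt, and the calculation did not choose it.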